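Which bonds change in the step `COC[C:8](=O)[O:6]/[C:4](C)=[N:3]/C>>COC[C:8](=O)[N:3](C)[C:4](C)=[O:6]`, and what does its barrier come to in two kinds of calculation? As drawn, from left to right, this step is a Mumm rearrangement.

N3-C8 has to be made and O6-C8 has to be broken; these are the two bonds that appear or vanish outright. Two further bonds change their order in the same step: C4-N3 drops to a single bond and C4-O6 rises to a double bond.

The reactant `C/[N:3]=[C:4](\C)[O:6][C:8](=O)COC` is an open chain with no ring. C4 bears a methyl group, a double bond to N3 and a single bond to O6. N3 has one substituent besides C4, a methyl group. O6 has two neighbours, C4 and C8. C8 is a carbonyl carbon: it holds a doubly bonded oxygen, O6 and a methoxymethyl group. That carbonyl oxygen carries no label and stays on C8 in both drawn structures, and the methoxymethyl group is the same on both sides. N3 and C8 share no bond in the reactant; two atoms, C4 and O6, lie between them along the chain. The acyl unit built on C8 therefore starts on O6 and ends on N3, and reactant and product are isomers.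

The product `COC[C:8](=O)[N:3](C)[C:4](C)=[O:6]` is an imide, and what is new in it is the N3-C8 bond. N3 now bears three carbons, namely its methyl group, C4 and C8, while C4 bears its methyl group, N3 and O6 as a carbonyl oxygen.

Barriers from the reactant at its lowest located minimum, in electronic energy, in the gas phase, on geometries optimised at B3LYP-D3(BJ)/def2-SVP. The barrier of this step: 20.8 kcal/mol at M06-2X/def2-TZVP; 18.4 kcal/mol at ωB97M-V/def2-TZVP; the move, -2.4 kcal/mol. Eight of ten of the 110 steps of its class computed alike show a move between -2.9 kcal/mol and -2.1 kcal/mol, with a median of -2.6 kcal/mol: this step lies inside that span. Add the class's median to a barrier at M06-2X/def2-TZVP: in eight of ten or more of these steps the sum lay within 0.5 kcal/mol of the barrier at ωB97M-V/def2-TZVP; on a next step of the class allow for as much. For this step too the sum came within the allowance: 18.2 kcal/mol, 0.2 kcal/mol from its barrier at ωB97M-V/def2-TZVP; without the median added the miss is 2.4 kcal/mol; this step is itself among the 110 steps counted.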